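`C[C:9](C)=[O+:3][O-:5].C1CC1C[OH:6]`

The bonds to make and break, C9-O6, O5-H6 and O6-H6, stand in this drawing: `C[C:9](C)=[O+:3][O-:5].C1CC1C[OH:6]>>C[C:9](C)([O:3][OH:5])[O:6]CC1CC1`. As drawn, from left to right, this step is an addition of the O-H bond of a single water or alcohol molecule across a carbonyl oxide, computed in the gas phase. On the left stand two molecules. The carbonyl oxide `C[C:9](C)=[O+:3][O-:5]` has two methyl groups on C9 and a double bond from C9 to O3; O3 bears the formal plus charge, and O5, at the end of the chain, bears the formal minus charge. The alcohol `[OH:6]CC1CC1` is cyclopropylmethanol: O6 holds H6 and a methylene carbon, and that carbon is attached to a three-membered ring. On the right stands one molecule, `C[C:9](C)([O:3][OH:5])[O:6]CC1CC1`. C9-O6 and O5-H6 are the new bonds, and O6-H6 is lost: H6 passes from O6 to O5. C9-O3 drops to a single bond. C9 has four single bonds on this side, to two methyl carbons, O3 and O6. O3 and O5 carry no formal charge here, and the chain from C9 through O3 and O5 ends in H6 as a hydroperoxide group. O6 is an ether oxygen between C9 and the methylene carbon. The geometries come from B3LYP-D3(BJ)/def2-SVP and stay the same at both levels; a reaction energy is the difference between the separate, relaxed molecules of the two sides; all energies are electronic energies in the gas phase. For this step the calculation gives a reaction energy of -44.8 kcal/mol at M06-2X/def2-TZVP and of -43.4 kcal/mol at ωB97M-V/def2-TZVP; that is a shift of +1.4 kcal/mol. In this class, with 95 steps counted, the median shift is +1.6 kcal/mol, with eight of ten between +0.5 kcal/mol and +2.2 kcal/mol; this step is among those counted and lies inside that span. With a further step of this class in hand, add 1.6 kcal/mol to its reaction energy at M06-2X/def2-TZVP to estimate the one at ωB97M-V/def2-TZVP, give or take 1.1 kcal/mol (how far the span above reaches from its median); such a margin covers the move from one level to the other and says nothing of the error left at the second. On this step: -44.8 kcal/mol plus 1.6 kcal/mol gives -43.2 kcal/mol; the calculation at ωB97M-V/def2-TZVP has -43.4 kcal/mol, a gap of 0.2 kcal/mol, inside the margin.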